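What could the forecaster see, and what not? It saw the reactant `C[O:1][C:7](=[O:3])[CH:2]=[O:5]` and the products drawn for it, methanol `C[OH:1]` and two molecules of carbon monoxide. It was also given the bonds that change. It saw no energy, no length and no bond order of the calculation.

What do the drawn structures demand? O1-H2 forms. C2-H2 breaks, O1-C7 breaks and C7-C2 breaks. The reacting atoms O1, C7, C2 and H2 make up a ring of four atoms at the transition state.

How high did the forecaster put the barrier? The forecaster reasoned that a four-membered arrangement with three bonds breaking and only one forming should cost a great deal. It thought that some relief would come from the two carbonyl groups as they gain the bonding of carbon monoxide. The forecaster argued that a lone pair on the methoxy oxygen could accept the hydrogen, and that this should help. It expected related eliminations to mark out a range, and it guessed a value inside that range.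

What did it picture for the geometry? The forecaster pictured the formyl fragment partly detaching and swinging its hydrogen toward O1, so that C7-C2 should be clearly stretched. The forecaster judged the bond from the formyl carbon to H2 to be intrinsically weak, and it expected C2-H2 to be only moderately lengthened. With the heavy-atom bonds extended and the hydrogen only partly handed over, the transition state was expected to be central.

The energies at ωB97X-D3/def2-TZVP are electronic energies in the gas phase, each side as the set optimised it, the molecules of a side together as one complex: the energies and the saddle point come from the data set of Grambow, Pattanaik and Green, which checked that the motion of the imaginary mode fits the bonds that change and reports no path followed down from the saddle point. Ours, at B3LYP-D3(BJ)/def2-SVP on the set's geometries, are the bond orders (Wiberg, IAO basis), the IAO charges and any energy named at that level.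

How long is the carbon-carbon bond at the saddle point? The optimised structures have C7-C2 at 1.53 Å in the reactant and C7-C2 at 2.02 Å at the transition state. On this bond, the forecast of 2.00 Å for C7-C2 is 0.02 Å shorter than the calculated value and counts as a hit.

Where is the hydrogen? The same comparison for the bond that gives it up shows C2-H2 at 1.11 Å in the reactant and C2-H2 at 1.30 Å at the transition state. The forecast of 1.25 Å for C2-H2 is 0.05 Å shorter than the calculated value and counts as a hit. On the receiving side the saddle point has O1-H2 at 1.26 Å, set against O1-H2 at 0.96 Å in the products' complex.

What of the ester bond? The calculation finds O1-C7 at 1.32 Å in the reactant and O1-C7 at 1.68 Å at the transition state.

How far has each bond come in bond order? For the hydrogen's two bonds, C2-H2 has made 42% of its change in bond order, and O1-H2 has made 40% of its change in bond order. For the two heavy-atom bonds, O1-C7 has made 47% of its change in bond order, and C7-C2 has made 46% of its change in bond order. On average the four forming and breaking bonds stand at 44% of their change in bond order. As to the look of the transition state, the blind forecast that the transition state would be central holds: the saddle point is central.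

What do the energies say? Between the two sides lies a 14.2 kcal/mol reaction energy. For the way back there is a reverse barrier above the products' complex that comes to 59.8 kcal/mol. In the forward direction the saddle point stands at a barrier of 74.0 kcal/mol above the reactant. For this height, the blind forecast of 66.0 kcal/mol for the barrier lies 8.0 kcal/mol under the calculated value.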